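Student: How high is the barrier when `O=[C:6]=[CH:7]F` adds to `[O:3]=[CH:2]c1cccc(C(F)(F)F)c1`, and how much does that number depend on the level of theory?

Tutor: Start with the bonds that have to be made. C7-C2 forms and C6-O3 forms. C7-C6 drops to a single bond, and C2-O3 drops to a single bond. Now look at where these atoms sit. In `O=[C:6]=[CH:7]F`, C7 carries the fluorine and is double-bonded to C6, which also has a double bond to its oxygen. In `[O:3]=[CH:2]c1cccc(C(F)(F)F)c1`, C2 is the aldehyde carbon, double-bonded to O3, and it stands on a benzene ring that has a trifluoromethyl group in the meta position. The drawn product, `O=[C:6]1[O:3][C@@H:2](c2cccc(C(F)(F)F)c2)[C@H:7]1F`, is a four-membered ring of C6, C7, C2 and O3.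

The saddle point and the minima on both sides were optimised at B3LYP-D3(BJ)/def2-SVP. Every other level here is a single point on those structures. That leaves two open questions. How high is the saddle point at the level of the optimisation? And how far does the number differ at PBE0-D3(BJ)/def2-TZVP and at ωB97X-D/6-311+G(d,p)?

Let us settle the convention before any energy appears: unless something else is named, an energy here is an electronic energy at B3LYP-D3(BJ)/def2-SVP in the gas phase, and a barrier is counted from the separated molecules. For the addition, the calculation finds a barrier in electronic energy above the separated molecules at B3LYP-D3(BJ)/def2-SVP in the gas phase that comes to 7.7 kcal/mol. Passing on to the ring product, it arrives at a reaction energy in electronic energy between the separate, relaxed molecules of the two sides at B3LYP-D3(BJ)/def2-SVP in the gas phase that comes to -39.7 kcal/mol.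

Now take the second level. A single point on the optimised structures yields a barrier in electronic energy above the separated molecules at PBE0-D3(BJ)/def2-TZVP//B3LYP-D3(BJ)/def2-SVP in the gas phase that comes to 7.6 kcal/mol. For the complete step, the same treatment yields a reaction energy in electronic energy between the separate, relaxed molecules of the two sides at PBE0-D3(BJ)/def2-TZVP//B3LYP-D3(BJ)/def2-SVP in the gas phase that comes to -43.7 kcal/mol. Going from B3LYP-D3(BJ)/def2-SVP to PBE0-D3(BJ)/def2-TZVP//B3LYP-D3(BJ)/def2-SVP, in electronic energy in the gas phase, moves the barrier, counted from the separated molecules, by 0.1 kcal/mol, which counts as about the same.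

One level remains, so we repeat the same two readings. Here the saddle point stands at a barrier in electronic energy above the separated molecules at ωB97X-D/6-311+G(d,p)//B3LYP-D3(BJ)/def2-SVP in the gas phase that comes to 14.5 kcal/mol. The product side comes out with a reaction energy in electronic energy between the separate, relaxed molecules of the two sides at ωB97X-D/6-311+G(d,p)//B3LYP-D3(BJ)/def2-SVP in the gas phase that comes to -40.1 kcal/mol. Going from B3LYP-D3(BJ)/def2-SVP to ωB97X-D/6-311+G(d,p)//B3LYP-D3(BJ)/def2-SVP, in electronic energy in the gas phase, raises the barrier, counted from the separated molecules, by 6.8 kcal/mol.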